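What can be read off the drawings before any energy is asked for? The diazo compound `CC[C:1](C)=[N+:6]=[N-:7]` carries an ethyl and a methyl group on C1, the carbon joined to N6, with N7 at the open end. The alkene `[CH2:9]=[CH:4]CC#N` has an unsubstituted methylene end, C9, and a carbon C4 that bears a cyanomethyl group; the cyano group is thus one carbon away from the double bond. In the product `CC[C@@:1]1(C)[CH2:9][C@@H:4](CC#N)[N:7]=[N:6]1` C1-C9 forms and N7-C4 forms, so a ring closes, and the reacting atoms make a ring of five atoms at the saddle point.

How high should the climb be? The forecaster reasoned that the two alkyl groups on C1 would make the diazo compound the nucleophilic partner. It thought that the remote cyano group would leave the alkene almost unactivated, so the forecaster expected only a middling electronic match. The alkyl groups on C1 were expected to add some cost to the new carbon-carbon bond. For the reaction energy the forecaster argued that trading two pi bonds for two sigma bonds should release much energy, and it thought that the ring and the lost stabilisation of the diazo group would take a little back.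

Before a number can mean anything its convention has to be known: unless something else is named, an energy here is an electronic energy at ωB97M-V/def2-TZVP on geometries from B3LYP-D3(BJ)/def2-SVP in the gas phase, and a barrier is counted from the separated molecules. With that fixed, the calculation finds an 8.4 kcal/mol barrier in electronic energy above the separated molecules at ωB97M-V/def2-TZVP//B3LYP-D3(BJ)/def2-SVP in the gas phase. On the height of the saddle point, the blind forecast of 17.0 kcal/mol for the barrier in electronic energy above the separated molecules at ωB97M-V/def2-TZVP//B3LYP-D3(BJ)/def2-SVP in the gas phase lies 8.6 kcal/mol over the calculated value. The other side of the path shows a reaction energy in electronic energy between the separate, relaxed molecules of the two sides at ωB97M-V/def2-TZVP//B3LYP-D3(BJ)/def2-SVP in the gas phase that comes to -44.5 kcal/mol. The blind forecast of -36.0 kcal/mol for the reaction energy in electronic energy between the separate, relaxed molecules of the two sides at ωB97M-V/def2-TZVP//B3LYP-D3(BJ)/def2-SVP in the gas phase lies 8.5 kcal/mol over the calculated value.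

Which kind of energy is meant? Step by step, going from electronic energy to electronic energy with zero-point energy at B3LYP-D3(BJ)/def2-SVP in the gas phase raises the barrier, counted from the separated molecules, by 1.6 kcal/mol. Next, going from electronic energy to enthalpy at B3LYP-D3(BJ)/def2-SVP in the gas phase moves the barrier, counted from the separated molecules, by 0.7 kcal/mol, which counts as about the same. The free energy is a different matter, and the computed value is a 23.5 kcal/mol barrier in free energy (harmonic, 1 atm) above the separated molecules at ωB97M-V/def2-TZVP//B3LYP-D3(BJ)/def2-SVP in the gas phase. What if the low modes are handled otherwise? Then one obtains a 23.9 kcal/mol barrier in free energy (low modes after Grimme, 1 atm) above the separated molecules at ωB97M-V/def2-TZVP//B3LYP-D3(BJ)/def2-SVP in the gas phase. The standard state of a free energy for dissolved species is a fixed concentration of one mole per litre in place of a fixed gas pressure. Referred to that state, the harmonic figure becomes a 21.6 kcal/mol barrier in free energy (harmonic, 1 M) above the separated molecules at ωB97M-V/def2-TZVP//B3LYP-D3(BJ)/def2-SVP in the gas phase.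

From where is the count taken? The two partners can form a complex, and from it the same saddle point stands as a 13.9 kcal/mol barrier in electronic energy above the complex of the two partners at ωB97M-V/def2-TZVP//B3LYP-D3(BJ)/def2-SVP in the gas phase.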